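`CCOC(=O)[C:6]#[N+:5][O-:2].CC[C:1](C)=[S:8]`

Note to self: one saddle point, many numbers. The ring where the bonds change has five atoms, C6, N5, O2, C1 and S8, in `CCOC(=O)[C:6]#[N+:5][O-:2].CC[C:1](C)=[S:8]>>CCOC(=O)[C:6]1=[N:5][O:2][C@@:1](C)(CC)[S:8]1`. The step drawn here, read from left to right, is a 1,3-dipolar cycloaddition of a nitrile oxide to a thiocarbonyl group. Two bonds form, C6-S8 and O2-C1. S8-C1 drops to a single bond. C6-N5 is drawn triple on the left and double on the right. The ester group stays on C6, and the methyl and ethyl groups stay on C1.

So what is the barrier of this step? Which kind of energy is being quoted, and from which starting point is the climb counted? How far apart do the different answers lie?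

Ground rule for these notes: unless something else is named, an energy here is an electronic energy at ωB97M-V/def2-TZVP on geometries from B3LYP-D3(BJ)/def2-SVP in the gas phase and a barrier is counted from the separated molecules. On that footing the calculation gives a barrier of 3.9 kcal/mol at ωB97M-V/def2-TZVP//B3LYP-D3(BJ)/def2-SVP in the gas phase, in electronic energy, above the separated molecules. Now walk through the kinds of energy, one at a time, keeping the separated molecules as the start. Zero-point energy comes in next, with a barrier of 4.2 kcal/mol at ωB97M-V/def2-TZVP//B3LYP-D3(BJ)/def2-SVP in the gas phase, in electronic energy with zero-point energy, above the separated molecules. Enthalpy brings a barrier of 4.1 kcal/mol at ωB97M-V/def2-TZVP//B3LYP-D3(BJ)/def2-SVP in the gas phase, in enthalpy, above the separated molecules. Free energy brings a barrier of 16.2 kcal/mol at ωB97M-V/def2-TZVP//B3LYP-D3(BJ)/def2-SVP in the gas phase, in free energy (harmonic, 1 atm), above the separated molecules.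

The low modes need a word. In Grimme's treatment each vibration's entropy lies between that of a harmonic oscillator and that of a free rotor, the softer the vibration the closer to the rotor, while zero-point energy and enthalpy stay harmonic. Applied here, it gives a barrier of 17.4 kcal/mol at ωB97M-V/def2-TZVP//B3LYP-D3(BJ)/def2-SVP in the gas phase, in free energy (low modes after Grimme, 1 atm), above the separated molecules.

The standard state is the last thing to change. The harmonic treatment then comes out with a barrier of 14.3 kcal/mol at ωB97M-V/def2-TZVP//B3LYP-D3(BJ)/def2-SVP in the gas phase, in free energy (harmonic, 1 M), above the separated molecules. Grimme's treatment comes out with a barrier of 15.5 kcal/mol at ωB97M-V/def2-TZVP//B3LYP-D3(BJ)/def2-SVP in the gas phase, in free energy (low modes after Grimme, 1 M), above the separated molecules.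

Now the starting point. The two partners can also be counted from the complex they form. Switching the start gives a barrier of 10.1 kcal/mol at ωB97M-V/def2-TZVP//B3LYP-D3(BJ)/def2-SVP in the gas phase, in electronic energy, above the complex of the two partners. The same switch for the final free energy gives a barrier of 10.2 kcal/mol at ωB97M-V/def2-TZVP//B3LYP-D3(BJ)/def2-SVP in the gas phase, in free energy (low modes after Grimme, 1 M), above the complex of the two partners. How far apart do the two zeros lie with the method used for the geometries? Counted from the complex of the two partners the barrier in electronic energy at B3LYP-D3(BJ)/def2-SVP in the gas phase is 9.1 kcal/mol higher than counted from the separated molecules. Keep basis-set superposition in mind: with a double-zeta basis, partners that sit close use each other's basis functions, so the complex and the saddle point both come out a few kcal/mol too low relative to the separated molecules.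

Where does the step lead? The path ends with a reaction energy of -43.4 kcal/mol at ωB97M-V/def2-TZVP//B3LYP-D3(BJ)/def2-SVP in the gas phase, in electronic energy, between the minima at the two ends of the path. The geometry method has a reaction energy of -33.2 kcal/mol at B3LYP-D3(BJ)/def2-SVP in the gas phase, in electronic energy, between the minima at the two ends of the path.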